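`C/[N+:6]([CH2-:5])=[CH:2]\C#N.CC(=O)N[CH:1]=[CH2:3]>>CC(=O)N[C@H:1]1[CH2:5][N:6](C)[C@@H:2](C#N)[CH2:3]1`

`C/[N+:6]([CH2-:5])=[CH:2]\C#N.CC(C)(C)[CH:1]=[CH2:3]>>CC(C)(C)[C@@H:1]1[CH2:5][N:6](C)[C@H:2](C#N)[CH2:3]1`

The two reactions shown share their class: either one, taken from left to right as drawn, is a 1,3-dipolar cycloaddition of an azomethine ylide to an alkene.

Both reactions start from the same azomethine ylide on the left-hand side: N6 carries a methyl group and a positive formal charge, C5 is a methylene end with a negative formal charge, and C2 carries the cyano group. The partner in each is a monosubstituted alkene, with C1 double-bonded to the methylene end C3. On the right-hand side each member has one uncharged five-membered ring, running N6, C2, C3, C1, C5. The new bonds, the same two in both, are C2-C3 and C5-C1. C3-C1 drops to a single bond. N6 and C2 are joined by a double bond on the left and by a single bond on the right. One group differs between the members, the group on C1: the acetamido member has an acetamido group there, bound through its nitrogen, and the tert-butyl member has a tert-butyl group, bound through its quaternary carbon. On each side that group sits directly on C1, an atom whose bonds change: an alkene carbon on the left, a ring carbon bonded to C3 and C5 on the right.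

One definition serves both members: right-hand side less left-hand side, taken between the separate, relaxed molecules of the two sides; the four numbers rest on the structures optimised in the gas phase; what is compared throughout is the electronic reaction energy at B3LYP-D3(BJ)/def2-SVP; lower means further towards the negative; at 1.0 kcal/mol or less apart, two reaction energies are too close to call.

In the gas phase the reaction energy of the acetamido member is -55.0 kcal/mol and that of the tert-butyl member -57.8 kcal/mol; the tert-butyl member's reaction energy is the lower of the two, by 2.8 kcal/mol.

Taken in a conductor-like polarizable continuum model of toluene, the reaction energy is -51.7 kcal/mol in the acetamido member's case and -55.4 kcal/mol in the tert-butyl member's, so that the tert-butyl member lies 3.7 kcal/mol lower.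

The difference, the tert-butyl member's reaction energy less the acetamido member's, is itself a reaction energy: that of a formal exchange, the tert-butyl member's reaction run forwards and the acetamido member's run backwards.

The shifts from the gas phase to the conductor-like model of toluene are +3.3 kcal/mol (the acetamido member) and +2.4 kcal/mol (the tert-butyl member); the difference reads -2.8 kcal/mol in the gas phase and -3.7 kcal/mol in the conductor-like model of toluene and so changes by 0.9 kcal/mol.

Within the class (381 counted pairs from 354 reactions), signs aside, the median is 2.3 kcal/mol for a reaction energy's shift and 0.3 kcal/mol for a difference's change, and 0.5 kcal/mol bounds the change in eight pairs out of ten; a lower member can be named in the gas phase in 298 pairs: in the conductor-like model of toluene the same member is lower in 288, the other in none, and the call is too close in 10; this pair is part of that count.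

On a further pair from this class, take the difference as it stands in the gas phase and use that value in the conductor-like model of toluene: eight pairs out of ten stay within 0.5 kcal/mol; the lower member stays the lower in 288 of 298 pairs that can be ranked; the 0.3 kcal/mol of a difference compares with 2.3 kcal/mol for a reaction energy on its own: at least double; the 0.5 kcal/mol reflects how the differences scatter, not how accurate the continuum model is.

This pair: a change of 0.9 kcal/mol in the difference, outside the 0.5 kcal/mol that covers eight pairs in ten; and the tert-butyl member keeps the lower reaction energy from the gas phase to the conductor-like model of toluene.

How often such an estimate holds was counted on some computed cases of the class; for further cases it may hold less often.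

With the geometries unchanged, a better level, ωB97M-V/def2-TZVP, gives gas-phase reaction energies of -63.2 kcal/mol for the acetamido member and -65.5 kcal/mol for the tert-butyl member.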